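What lay before the forecaster were the structures of the two molecules, the bonds that change, the level and the medium; every number of the calculation stayed hidden. The reaction as drawn is `C1CC1[N+:7](=[CH2:6])[O-:3].C/[CH:8]=[CH:4]/C(F)(F)F>>C[C@@H:8]1[CH2:6][N:7](C2CC2)[O:3][C@H:4]1C(F)(F)F`. As drawn, from left to right, this step is a 1,3-dipolar cycloaddition of a nitrone to an alkene. Partner A is `[CH2:6]=[N+:7]([O-:3])C1CC1`, which bears O3, C6 and N7, and partner B is `C/[CH:8]=[CH:4]/C(F)(F)F`, which bears C4 and C8.

The drawing can be read directly. In partner A, C6 is a methylene end joined to N7 by a double bond. N7 carries the cyclopropyl group and a formal positive charge, and O3 bears a formal negative charge. In partner B a double bond links C8, which bears a methyl group, to C4, which bears the trifluoromethyl group. Two bonds form, C6-C8 and O3-C4. C6-N7 drops to a single bond, and C8-C4 drops to a single bond. The product `C[C@@H]1CN(C2CC2)O[C@H]1C(F)(F)F` holds a five-membered ring.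

The forecaster mistook C6 for the stronger nucleophilic end of partner A, which in a nitrone is the oxygen. It expected C6-C8 to be the more advanced of the two forming bonds for that reason. The forecaster reasoned that the trifluoromethyl group on C4 would hold the oxygen end further back. The forecaster expected a distance for O3-C4 at the transition state longer than the one for C6-C8. Both forming bonds were expected to remain long against their final values. The forecaster concluded that the transition state would be early. The forecaster judged the height of the barrier from the electron-poor alkene and the cyclopropyl group on nitrogen.

Geometry is the place to start. The optimised saddle point has C6-C8 measuring 2.06 Å at the transition state. The forecast of 2.15 Å for C6-C8 was 0.09 Å too long, which counts as a hit. At the oxygen end the same structure has O3-C4 measuring 2.14 Å. The forecast of 2.30 Å for O3-C4 was 0.16 Å too long. The finished ring has C6-C8 measuring 1.54 Å at the product end of the path and O3-C4 measuring 1.43 Å.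

A measure of bonding is needed next: by bond order is meant the Wiberg bond order in the IAO basis, by charge the IAO charge, at B3LYP-D3(BJ)/def2-SVP. How far have the bonds come at the saddle point? The forming pair shows C6-C8 with a bond order of 0.46 at the transition state and O3-C4 with a bond order of 0.34. The bonds inside the two partners show C6-N7 with a bond order of 1.31, C8-C4 with a bond order of 1.44 and N7-O3 with a bond order of 1.24. In terms of progress, C6-C8 has covered 47% of the way to its product bond order, and O3-C4 has covered 35% of the way to its product bond order. On average the two forming bonds stand at 41% of their change in bond order, with a synchronicity of 0.85 at the transition state. Along the path the bonds change in one stage. The blind forecast that the transition state would be early does not hold: the transition state is central.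

Charge also moves between the molecules: partner A has given up 0.04 e of charge at the transition state, and partner B has taken up 0.04 e of charge at the transition state. The oxygen end carries a charge of -0.51 e on O3 at the reactant end of the path and a charge of -0.42 e on O3 at the transition state.

Energies come next. Unless something else is named, barriers are counted from the separated molecules and given in electronic energy with zero-point energy, in the gas phase, at ωB97M-V/def2-TZVP//B3LYP-D3(BJ)/def2-SVP. Among the frontier orbitals, the calculation places the HOMO of partner A at -6.1 eV at B3LYP-D3(BJ)/def2-SVP beside the LUMO of partner A at -0.7 eV at B3LYP-D3(BJ)/def2-SVP. Partner B has the HOMO of partner B at -7.8 eV at B3LYP-D3(BJ)/def2-SVP and the LUMO of partner B at -0.5 eV at B3LYP-D3(BJ)/def2-SVP. The gap from the HOMO of partner B to the LUMO of partner A at B3LYP-D3(BJ)/def2-SVP, 7.1 eV, is larger than the gap from the HOMO of partner A to the LUMO of partner B at B3LYP-D3(BJ)/def2-SVP, 5.6 eV.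

Across the whole step, the computed balance is a -30.8 kcal/mol reaction energy at ωB97M-V/def2-TZVP//B3LYP-D3(BJ)/def2-SVP in the gas phase, in electronic energy with zero-point energy, between the separate, relaxed molecules of the two sides. What does it cost to bring the two molecules into their saddle-point shapes? The electronic distortion energy of partner A at B3LYP-D3(BJ)/def2-SVP in the gas phase, 14.8 kcal/mol, is larger than that of partner B, 12.4 kcal/mol. Against this stands an electronic interaction energy of -19.9 kcal/mol between the two distorted partners at the transition state at B3LYP-D3(BJ)/def2-SVP in the gas phase. The 14.8 kcal/mol of electronic energy to distort partner A, the 12.4 kcal/mol of electronic energy to distort partner B and the electronic interaction energy of -19.9 kcal/mol between them add up to the barrier of 7.3 kcal/mol in electronic energy above the separated molecules at B3LYP-D3(BJ)/def2-SVP in the gas phase.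

The height that the convention above refers to remains. The calculation arrives at a 14.6 kcal/mol barrier at ωB97M-V/def2-TZVP//B3LYP-D3(BJ)/def2-SVP in the gas phase, in electronic energy with zero-point energy, above the separated molecules. The blind forecast of 14.0 kcal/mol for the barrier in electronic energy with zero-point energy above the separated molecules at ωB97M-V/def2-TZVP//B3LYP-D3(BJ)/def2-SVP in the gas phase was 0.6 kcal/mol too low, which counts as a hit.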